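Two bonds have to be made in `COC(=O)[N-:1][N+:7](C)=[CH2:8].CO[CH:5]=[CH2:4]>>COC(=O)[N:1]1[N:7](C)[CH2:8][C@@H:5](OC)[CH2:4]1`: C8-C5 and N1-C4. The step drawn here, read from left to right, is a 1,3-dipolar cycloaddition of an azomethine imine to an alkene.

What are you looking at on the left? The first molecule carries its formal charges on two neighbouring nitrogens. N1 has the negative charge and bears a methoxycarbonyl group, with the carbonyl carbon standing directly on this nitrogen. N7 has the positive charge, bears a methyl group and is joined to C8 by a double bond. C8 is a methylene end with two hydrogens. The second molecule is methyl vinyl ether. Its double bond joins C5 and C4: C5 bears the methoxy group and one hydrogen, and C4 is a methylene end.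

Which atom meets which? C8 bonds to C5, the carbon with the methoxy group, and N1 bonds to C4, the methylene end of the ether. What happens to the bonds already there? No connection between atoms is cut: C8-N7 drops to a single bond, and C5-C4 drops to a single bond. The transition state of this step has the endo shape.

And what is new in the product? You now have a five-membered ring of N1, N7, C8, C5 and C4, with no formal charge left on it. N1 holds the ester group, N7 holds the methyl group, and C5 is a stereocentre with its methoxy group and one hydrogen.

Both barriers are electronic energies in the gas phase, counted from the separated molecules, on geometries from B3LYP-D3(BJ)/def2-SVP. +6.0 kcal/mol: by so much this step's barrier moves from B3LYP-D3(BJ)/def2-SVP, 6.1 kcal/mol, to ωB97M-V/def2-TZVP, 12.1 kcal/mol. Eight of ten of the 95 steps of its class computed alike show a move between +5.0 kcal/mol and +7.1 kcal/mol, with a median of +5.7 kcal/mol: this step lies inside that span. The barrier at B3LYP-D3(BJ)/def2-SVP with the class's median added came within 1.4 kcal/mol of the barrier at ωB97M-V/def2-TZVP in eight of ten or more of these steps: allow for as much on a next step of the class. For this step too the sum came within the allowance: 11.8 kcal/mol, 0.3 kcal/mol from its barrier at ωB97M-V/def2-TZVP.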